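How high is the barrier of this step, and how long are the forming bonds at its transition state: `c1(N2C(c3c(C)cccc3C2=O)=O)cc2c(OCC(N2C[C:8]#[CH:1])=O)cc1F.c1(ccc(cc1)F)C[N:3]=[N+:5]=[N-:4]>>c1(C[n:3]2[n:5][n:4][c:8]([cH:1]2)CN2c3cc(N4C(=O)c5c(C4=O)cccc5C)c(F)cc3OCC2=O)ccc(cc1)F`?

On seeing the structures the forecaster thought that neither partner was strongly activated. The forecaster was given the drawings, the bonds that change, the method and what was asked, and no number. Let me take the answer in two parts: what was reasoned from the drawing, then what the calculation found.

The forecaster reasoned that the methylene link would leave the alkyne only mildly polarised by the lactam nitrogen. The forecaster expected the benzyl group of the azide to behave much like a simple alkyl group, with little effect from the remote fluorine. The barrier should then resemble that of an ordinary alkyl azide with a propargyl-type alkyne. The forecaster pictured the azide bending away from linearity and the alkyne bending its substituents back. The forecaster judged that this distortion would be the main cost. The forecaster argued that the barrier would be raised slightly if attraction between the fluorobenzyl ring and the imide and benzoxazinone framework were lost at the transition state.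

Now look at the labelled atoms. C1 is the terminal alkyne carbon and bears the hydrogen. C8 is the internal alkyne carbon and carries the methylene group on the lactam nitrogen. N3 is the azide nitrogen on the benzylic carbon, N5 is the central azide nitrogen and N4 is the terminal one. The new bonds are C1-N3 and C8-N4.

The forecaster expected C1-N3 to be the more advanced bond because C1 should be easier to approach and rehybridise. The forecaster expected C8-N4 to be the less advanced bond because of the substituent on C8 and because N4 should engage later.

Now turn to the calculation. Read left to right, the step is a cycloaddition of an azide to a terminal alkyne that gives the 1,4-triazole. The source of both geometries and energies is the neural network potential OrbMol v2. The potential stands in for ωB97M-V with def2-TZVPD. Geometries and energies both carry a correction from a small network trained on similar steps at the potential's target DFT level. Energies are gas-phase electronic energy, measured from the two partners' complex.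

For this step the calculation gives an activation barrier of 24.1 kcal/mol. The blind guess of 21.0 kcal/mol for the barrier came out 3.1 kcal/mol too low. The step as a whole has an energy of reaction of -72.1 kcal/mol from one end of the path to the other. The barrier starts from one arrangement and conformer of the partners, and a lower one may exist.

In the drawn triazole the two new bonds appear as C1-N3 at 1.35 Å at the path's product end and C8-N4 at 1.36 Å in the path's last minimum.

Next, the saddle point itself. Bond orders (Wiberg) and charges come from GFN2-xTB. The forming bonds carry a C1-N3 bond order of 0.25 at the transition state and a C8-N4 bond order of 0.26. The alkyne bond and the terminal bond of the azide come with a C1-C8 bond order of 2.59 and an N5-N4 bond order of 2.09.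

The optimised structure shows C1-N3 measuring 2.13 Å at the transition state. The forecast of 2.05 Å for C1-N3 was 0.08 Å too short. Its partner bond appears as C8-N4 at 2.15 Å at the saddle point. The forecast of 2.21 Å for C8-N4 turned out 0.06 Å too long.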